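Notes to self on the fragmentation of `C=C(NC(O)O)C(N)=O`.

On seeing the structures, the forecaster pictured a cyclic fragmentation of the retro-ene kind, and it expected the payback for the broken bonds to come from the new double bonds in the fragments. What the drawing itself says is this. The reactant `C=[C:3]([C:2](N)=O)[NH:1][CH:6](O)[OH:9]` carries a dihydroxymethyl group on N1 and a carboxamide group on C3. H9 leaves O9 and goes to C2, so O9-H9 breaks and C2-H9 forms. C2-C3 breaks and sets the carboxamide carbon free as `NC=O`. C6-N1 breaks and the dihydroxymethyl carbon goes off as `O=CO`. What remains is `C=C=N`. The reacting atoms close a ring of six atoms at the transition state. Three bonds break and one bond forms.

Now the retold reasoning. The forecaster judged the cleavage of C2-C3 to be the hard part of the step. It reasoned that C2 would have to accept a hydride-like hydrogen (a mistaken premise, since a hydroxyl hydrogen is proton-like) while letting go of C3, and that the amino group on C2 should resist this. The forecaster thought the cumulated product would have few means of stabilising itself. The forecaster concluded that the barrier should lie above that of ordinary retro-ene steps. For the geometry, the forecaster expected the carbon-carbon bond to be stretched a long way toward rupture at the transition state, since it thought this was the bottleneck motion. The hydrogen transfer should by its reckoning be roughly midway, with the bond from oxygen to hydrogen stretched accordingly. The forecaster argued that bond cleavage would dominate and that the products would be reached only after this stretching, so the transition state should be late.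

On to the calculated structure, geometry before energy. I start with the carbon-carbon bond. At the start the optimised structure has C2-C3 measuring 1.51 Å at the reactant end of the path, and the saddle point has C2-C3 measuring 2.18 Å at the transition state. The forecast of 2.20 Å for C2-C3 came out 0.02 Å too long, which counts as a hit.

Next the hydrogen. It sets out from O9-H9 measuring 0.98 Å at the reactant end of the path and is found at the saddle point with O9-H9 measuring 1.30 Å at the transition state. On that length, the forecast of 1.35 Å for O9-H9 came out 0.05 Å too long, which counts as a hit. On the receiving side the saddle point shows C2-H9 measuring 1.32 Å, against C2-H9 measuring 1.11 Å at the product end of the path. The remaining breaking bond goes from C6-N1 measuring 1.47 Å at the reactant end of the path to C6-N1 measuring 1.70 Å at the transition state.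

Bond orders tell how far each bond has come. A convention to keep in mind: by bond order is meant the Wiberg bond order in the IAO basis, by charge the IAO charge, at B3LYP-D3(BJ)/def2-SVP. C2-C3 has made 75% of its change in bond order at the transition state. O9-H9 has made 57% of its change in bond order, and C2-H9 has made 55% of its change in bond order. C6-N1 has made 35% of its change in bond order. The two bonds that gain double-bond character in the drawing appear as C6-O9 with a bond order of 1.25 and N1-C3 with a bond order of 1.55. As a single figure for the whole ring, on average the four forming and breaking bonds stand at 55% of their change in bond order. Where that places the saddle point on the path: the blind forecast that the transition state would be late does not hold: the transition state is central.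

A quick look at the charges on the migrating hydrogen and its target. The hydrogen goes from H9 with a charge of 0.34 e at the reactant end of the path to H9 with a charge of 0.22 e at the transition state. The amide carbon goes from C2 with a charge of 0.41 e at the reactant end of the path to C2 with a charge of 0.25 e at the transition state.

Last, the energies. Convention for these notes: unless something else is named, an energy here is an electronic energy at ωB97M-V/def2-TZVP on geometries from B3LYP-D3(BJ)/def2-SVP in the gas phase, and a barrier is counted from the minimum at the reactant end of the path. From one end of the path to the other the calculation gives an 18.4 kcal/mol reaction energy in electronic energy between the minima at the two ends of the path at ωB97M-V/def2-TZVP//B3LYP-D3(BJ)/def2-SVP in the gas phase. The climb to the saddle point is a barrier in electronic energy above the minimum at the reactant end of the path at ωB97M-V/def2-TZVP//B3LYP-D3(BJ)/def2-SVP in the gas phase that comes to 84.0 kcal/mol. The blind forecast of 52.0 kcal/mol for the barrier in electronic energy above the minimum at the reactant end of the path at ωB97M-V/def2-TZVP//B3LYP-D3(BJ)/def2-SVP in the gas phase came out 32.0 kcal/mol too low.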